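`CC[C:8](=[CH2:4])[O:5][B:7](C)C.C[CH:1]=[O:9]`

The ring of atoms in which the bonds change has six members, C4, C8, O5, B7, O9 and C1, and it comes from this reaction: `CC[C:8](=[CH2:4])[O:5][B:7](C)C.C[CH:1]=[O:9]>>CC[C:8]([CH2:4][C@@H:1](C)[O:9][B:7](C)C)=[O:5]`.

The step drawn here, read from left to right, is an aldol addition of a boron enolate to an aldehyde over a ring of six in which boron passes from the enolate's oxygen to the aldehyde's.

Which molecules stand on the left? The enolate `[CH2:4]=[C:8](CC)[O:5][B:7](C)C` has a carbon-carbon double bond between its methylene end C4 and C8, and O5 links C8 to B7. The aldehyde `C[CH:1]=[O:9]` has C1 doubly bonded to O9.

What stands on the right? There is one molecule, `CC[C:8](=[O:5])[CH2:4][C@@H:1](C)[O:9][B:7](C)C`: a ketone with its carbonyl group at C8 and O5, and with the boron now on O9.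

Which bonds are new? Two bonds form: C4-C1 joins the methylene end of the enolate to the carbon of the aldehyde, and B7-O9 joins boron to the oxygen of the aldehyde.

Which bond is gone? One bond breaks: O5-B7 is lost.

What becomes of the bonds that remain in the ring? C8-O5 rises to a double bond, while C4-C8 and O9-C1 each drop to a single bond.

What sits at the reacting atoms? An ethyl group stands on C8, and B7 carries two methyl groups. C1 carries a methyl group and a hydrogen, and on the product side it is a stereocentre, drawn with one defined configuration.

In this class two molecules become one; a single level serves throughout, B3LYP-D3(BJ)/def2-SVP in the gas phase, for geometries and harmonic frequencies too; for both reaction energies the reactant side's energy is taken off the product side's: a difference between the separate, relaxed molecules of the two sides.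

This step's reaction energy is -32.0 kcal/mol in electronic energy and -28.2 kcal/mol with zero-point energy: a correction of +3.8 kcal/mol.

Joining two molecules into one turns part of their free motion into vibrations; each vibration holds zero-point energy even at absolute zero, and the product side carries more of that energy.

Over all 22,029 computed steps in which two molecules become one, whatever their class, none larger than 28 non-hydrogen atoms, the correction has a median of +4.5 kcal/mol, and four in five lie between +3.4 kcal/mol and +5.6 kcal/mol; where no class is known, add 4.5 kcal/mol to the electronic reaction energy and keep a margin of 1.1 kcal/mol. That margin comes from the classes counted, most of them cycloadditions, and holds less often outside them.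

+4.2 kcal/mol is the median correction of 54 counted steps of this one class; four in five of them lie from +3.5 kcal/mol to +4.8 kcal/mol; this step lies inside that range.

On a further step of the class the estimate of the reaction energy with zero-point energy is its electronic reaction energy plus 4.2 kcal/mol, give or take 0.7 kcal/mol, that range's farthest reach from its median; the margins told here describe the correction's spread, not the reaction energy's accuracy.

Here the rule by the count of molecules yields -27.5 kcal/mol and the calculation -28.2 kcal/mol: a gap of 0.7 kcal/mol, inside that rule's margin of 1.1 kcal/mol.

Worked with the class's median, -32.0 kcal/mol plus 4.2 kcal/mol comes to -27.8 kcal/mol, 0.4 kcal/mol from the computed -28.2 kcal/mol, inside the class's margin of 0.7 kcal/mol; on this step the class's rule is the closer of the two.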